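The bonds to make and break, by their atom labels, come from this drawing: `COC(=O)[C:2](/[CH:9]=[N:4]/C(OC)OC)=[N+:7]=[N-:8]>>COC(=O)[c:2]1[cH:9][n:4](C(OC)OC)[n:8][n:7]1`. The step drawn here, read from left to right, is a ring closure of an alpha-diazoimine to a 1,2,3-triazole. The one new bond on the product side is N4-N8, and the drawing shows no bond gone. The reactant is an open chain. C2 has three partners: a methyl ester group, the diazo nitrogen N7, and C9. N7 is the middle nitrogen of the diazo unit and has a formal positive charge, while the end nitrogen N8 has a formal negative charge. C9 carries one hydrogen and is double-bonded to the imine nitrogen N4. N4 also carries a carbon with two methoxy groups and one hydrogen. The product is a neutral triazole with no formal charges. Its ring has five atoms. Going round it, C2 is bonded to C9, C9 to N4, N4 to N8, N8 to N7, and N7 back to C2. The ester group stands on C2, the carbon with the two methoxy groups on N4, and a hydrogen on C9. When the ring is written with alternating bonds, N4-C9 and C2-N7 drop to single bonds and C9-C2 rises to a double bond. The energies are electronic, in the gas phase; a reaction energy is the difference between the reactant and the product, each at its lowest located minimum; both levels are run on one set of geometries, from B3LYP-D3(BJ)/def2-SVP. The reaction energy of this step is -16.3 kcal/mol at M06-2X/def2-TZVP, -19.0 kcal/mol at ωB97M-V/def2-TZVP; that is a shift of -2.7 kcal/mol. For this class (92 counted steps), the median shift is -2.4 kcal/mol, with eight of ten between -2.9 kcal/mol and -1.8 kcal/mol; this step is among those counted and lies inside that span. Given a further step of the class, the class's rule gives that step's reaction energy at ωB97M-V/def2-TZVP as the one at M06-2X/def2-TZVP less 2.4 kcal/mol; 0.6 kcal/mol is the margin, that span's farthest reach from its median; that margin is on the change of level alone. This step by the rule: -16.3 kcal/mol less 2.4 kcal/mol comes to -18.7 kcal/mol, where ωB97M-V/def2-TZVP gives -19.0 kcal/mol, a gap of 0.3 kcal/mol, inside the margin.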